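At the reactant end of the path two molecules lie side by side with every bond still as drawn. The first is `C/[N+:1]([CH2-:6])=[CH:7]/C#N`, in which the positively charged nitrogen N1 carries a methyl group, a methylene end C6 with the formal negative charge, and a double bond to C7, the carbon that bears the cyano group. The second is `NC(=O)[CH:5]=[CH2:8]`, an alkene whose unsubstituted end is C8 and whose other carbon, C5, carries the primary amide group. The product `C[N:1]1[CH2:6][C@@H:5](C(N)=O)[CH2:8][C@H:7]1C#N` is a five-membered ring made of one nitrogen and four carbons.

Comparing the drawings gives the list of changes. C7-C8 forms and C6-C5 forms, so each carbon end of the first molecule is joined to one carbon of the alkene. C8-C5 drops to a single bond, and so does N1-C7. The bond C6-N1 is drawn single on both sides of the arrow and is left aside in what follows. The cyano group ends up on the ring carbon next to nitrogen, and the amide group on the ring carbon joined to the former methylene end. The transition state treated in this case is the exo one, with the amide carbonyl group s-trans to the C8-C5 double bond.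

The drawings leave several matters open. Where along the path does the transition state lie? How far have the two new bonds come there, and does either stand in front of the other? How high is the barrier? Does the path hold any stop between the two ends?

Two conventions are needed for what follows: charges are IAO charges and bond orders are Wiberg bond orders in the IAO basis. As for the energies, the level is B3LYP-D3(BJ)/def2-SVP in the gas phase and the energies are given in electronic energy, unless something else is named; a barrier is counted from the complex of the two partners.

The place to begin is the start of the bond-changing stretch, with attention on the two carbon-carbon distances between the molecules. In the computed path, 3% into the stretch of the path in which the bonds change, the electronic energy at B3LYP-D3(BJ)/def2-SVP in the gas phase stands at 1.4 kcal/mol above the complex of the two partners; C7-C8 is 2.78 Å long (bond order 0.08), C6-C5 is 2.72 Å long (0.08).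

The next thing to locate is the top of the energy profile. According to the calculation, the transition state lies at 36% of the stretch of the path in which the bonds change. On the extent of bond change at that place, judged by how far the bond changes have come, the transition state is early. For the two new bonds set against each other, C6-C5 and C7-C8 are about equally far along at the transition state.

With the saddle point located, its height can be stated. The optimised structures give a 4.5 kcal/mol barrier in electronic energy above the complex of the two partners at B3LYP-D3(BJ)/def2-SVP in the gas phase. A single-point energy on the same geometries yields a 5.5 kcal/mol barrier in electronic energy above the complex of the two partners at ωB97M-V/def2-TZVP//B3LYP-D3(BJ)/def2-SVP in the gas phase.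

Beyond the saddle point each new bond has a midpoint of its own that can be placed on the path. For one of them, C6-C5 is half changed at 52% of the stretch of the path in which the bonds change. For its counterpart, C7-C8 is half changed at 55% of that stretch. On the question of a stop along the way, the path runs in one stage.

What remains is the product end, where the same two distances and the energy are again the quantities to read. Close to the ring as drawn, 97% into the stretch of the path in which the bonds change, the electronic energy at B3LYP-D3(BJ)/def2-SVP in the gas phase stands at 34.1 kcal/mol below the complex of the two partners; C7-C8 is 1.74 Å long (bond order 0.88), C6-C5 is 1.66 Å long (0.91).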